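`CC(=O)O[C:4]([CH:6]=[CH2:2])=[CH2:3].C[C:5](C(=O)C(F)(F)F)=[CH2:1]`

I start with the drawing. An ester group sits on C4 through its oxygen, and C4 is bonded to C3 and C6. C2 and C3 are the methylene ends of the diene. On the other partner, C5 carries a methyl group and a trifluoroacetyl group, and C1 is a bare methylene end. Here is the step: `CC(=O)O[C:4]([CH:6]=[CH2:2])=[CH2:3].C[C:5](C(=O)C(F)(F)F)=[CH2:1]>>CC(=O)O[C:4]1=[CH:6][CH2:2][C@:5](C)(C(=O)C(F)(F)F)[CH2:1][CH2:3]1`. Two bonds form, C2-C5 and C3-C1, so a six-membered ring closes. C6-C4 rises to a double bond. C2-C6, C4-C3 and C5-C1 each drop to a single bond.

The step drawn here, read from left to right, is a Diels-Alder reaction.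

The forecaster reasoned that the ester oxygen would donate into the diene. It reasoned that the trifluoromethyl ketone would make the other partner a strong acceptor. The barrier should then sit below that of a parent diene and alkene. Forming a ring from two pi bonds should be exothermic, and the forecaster thought the new quaternary centre and the lost conjugation of the ketone would trim that.

Now I need energies, and I fix the convention: unless the sentence names something else, read every energy as electronic energy at ωB97M-V/def2-TZVP on geometries from B3LYP-D3(BJ)/def2-SVP in the gas phase and every barrier as measured from the separated molecules. The saddle point has the reacting atoms in a ring of six and is endo, with the ketone's carbonyl group s-cis to the C5-C1 double bond. How high is it? The calculation gives a barrier of 13.4 kcal/mol at ωB97M-V/def2-TZVP//B3LYP-D3(BJ)/def2-SVP in the gas phase, in electronic energy, above the separated molecules. The blind forecast of 14.0 kcal/mol for the barrier in electronic energy above the separated molecules at ωB97M-V/def2-TZVP//B3LYP-D3(BJ)/def2-SVP in the gas phase came out 0.6 kcal/mol too high, which counts as a hit.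

Next, the starting point. I move it and read a barrier of 17.3 kcal/mol at ωB97M-V/def2-TZVP//B3LYP-D3(BJ)/def2-SVP in the gas phase, in electronic energy, above the complex of the two partners. Now the gap between the two zeros on the geometry's own surface: counted from the complex of the two partners the barrier in electronic energy at B3LYP-D3(BJ)/def2-SVP in the gas phase is 6.4 kcal/mol higher than counted from the separated molecules. The depth of the complex is no sharp number here: in a double-zeta basis close partners borrow each other's basis functions, and that lowers both the complex and the transition state by a few kcal/mol against the separated molecules.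

I keep the structures and swap the method. One set of structures, the saddle point and the minima on both sides as optimised at B3LYP-D3(BJ)/def2-SVP, gives a barrier in electronic energy above the separated molecules in the gas phase of 5.0 kcal/mol at B3LYP-D3(BJ)/def2-SVP, 15.9 kcal/mol at B3LYP/6-31G(d), 3.8 kcal/mol at PBE0-D3(BJ)/def2-SVP, 9.0 kcal/mol at ωB97X-D/def2-SVP and 13.4 kcal/mol at ωB97M-V/def2-TZVP. I take the shifts one at a time. Going from B3LYP-D3(BJ)/def2-SVP to B3LYP/6-31G(d)//B3LYP-D3(BJ)/def2-SVP, in electronic energy in the gas phase, raises the barrier, counted from the separated molecules, by 10.9 kcal/mol. Going from B3LYP-D3(BJ)/def2-SVP to PBE0-D3(BJ)/def2-SVP//B3LYP-D3(BJ)/def2-SVP, in electronic energy in the gas phase, lowers the barrier, counted from the separated molecules, by 1.2 kcal/mol. Going from B3LYP-D3(BJ)/def2-SVP to ωB97X-D/def2-SVP//B3LYP-D3(BJ)/def2-SVP, in electronic energy in the gas phase, raises the barrier, counted from the separated molecules, by 4.0 kcal/mol.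

Last, where the step leads. The path gives a -36.5 kcal/mol reaction energy at ωB97M-V/def2-TZVP//B3LYP-D3(BJ)/def2-SVP in the gas phase, in electronic energy, between the minima at the two ends of the path. Its geometry level gives a -32.0 kcal/mol reaction energy at B3LYP-D3(BJ)/def2-SVP in the gas phase, in electronic energy, between the minima at the two ends of the path. The two sides give a -46.7 kcal/mol reaction energy at ωB97M-V/def2-TZVP//B3LYP-D3(BJ)/def2-SVP in the gas phase, in electronic energy, between the separate, relaxed molecules of the two sides. The blind forecast of -38.0 kcal/mol for the reaction energy in electronic energy between the separate, relaxed molecules of the two sides at ωB97M-V/def2-TZVP//B3LYP-D3(BJ)/def2-SVP in the gas phase came out 8.7 kcal/mol too high.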